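`C[C@@:9]12CC[C@@H:4]([CH:2]=[N:3]1)[N:7]=[N:8]2>>C[C:9]1=[N:3][CH:2]=[CH:4]CC1.[N:7]#[N:8]`

`CS[C@@H]1C[C@:9]2(C)[N:3]=[CH:2][C@H:4]1[N:7]=[N:8]2>>CS[C@@H]1C[C:9](C)=[N:3][CH:2]=[CH:4]1.[N:7]#[N:8]`

The pair shown is made of two reactions of a single class: each time, from left to right as drawn, a retro-Diels-Alder loss of dinitrogen from the bridged adduct of an azine and an alkene or allene.

In both the hydrogen member and the methylthio member, the left-hand side is one bridged bicycle with the bridgeheads C9, which bears a methyl group, and C4, which bears a hydrogen. Three two-atom bridges join them: C2 and N3, linked by a double bond, with C2 on C4 and N3 on C9; N7 and N8, linked by a double bond, with N7 on C4 and N8 on C9; and a bridge of two saturated carbons. The right-hand side holds two molecules: dinitrogen, made of N7 and N8, and a six-membered ring of C9, N3, C2, C4 and the two carbons of the saturated bridge. C9-N8 and N7-C4 break. N8-N7 rises to a triple bond, C9-N3 and C4-C2 each rise to a double bond, and C2-N3 drops to a single bond. The one group changed stands on the saturated bridge: the carbon bonded to C4 carries, in the methylthio member, a methylthio group in place of one of the two hydrogens it has in the hydrogen member. This carbon is next to C4, one carbon away from C9, and none of its own bonds changes. On the right-hand side the group keeps that place, on the ring carbon next to C4.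

Structures are not part of the comparison: reactants and products are the gas-phase ones in both media; for both members the reaction energy is taken between the separate, relaxed molecules of the two sides, right-hand side less left-hand side; lower means more negative or less positive, and a lower member is named only where the two differ by more than 1.0 kcal/mol; the level B3LYP-D3(BJ)/def2-SVP and electronic energy are common to the four reaction energies.

For the reaction energy in the gas phase the calculation returns -31.6 kcal/mol for the hydrogen member and -35.2 kcal/mol for the methylthio member; the difference comes to 3.6 kcal/mol, and the lower value belongs to the methylthio member.

Taken in a conductor-like polarizable continuum model of toluene, the reaction energy is -30.1 kcal/mol in the hydrogen member's case and -33.8 kcal/mol in the methylthio member's: a difference of 3.7 kcal/mol, and the methylthio member lies lower.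

The difference, the methylthio member's reaction energy less the hydrogen member's, is itself a reaction energy: that of a formal exchange, the methylthio member's reaction run forwards and the hydrogen member's run backwards.

From the gas phase to the conductor-like model of toluene, +1.5 kcal/mol is the shift of the hydrogen member's reaction energy and +1.4 kcal/mol that of the methylthio member's; with its sign, the difference is -3.6 kcal/mol before and -3.7 kcal/mol after the change, 0.1 kcal/mol apart.

For this class the count runs over 416 pairs, which draw on 385 reactions: the median shift of a reaction energy is 1.3 kcal/mol in size, the median change of a difference 0.2 kcal/mol; eight in ten differences change by 0.4 kcal/mol or less; 191 pairs can be ranked in the gas phase, and in the conductor-like model of toluene the ranking is unchanged in 179, reversed in none and lost, as too close, in 12; this pair was itself counted for the class.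

If a further pair from the class is to be judged, the difference in the conductor-like model of toluene can be put equal to the one in the gas phase, a rule that is off by 0.4 kcal/mol or less eight times out of ten; in 179 of the 191 ranked pairs the lower member stays the same; a difference changes by 0.2 kcal/mol in the median, a reaction energy on its own shifts by 1.3 kcal/mol: at least twice as much; what is measured is the change of medium, not the error of the continuum model.

This pair's own difference changes by 0.1 kcal/mol between the two settings, within the rule's 0.4 kcal/mol; in the gas phase as in the conductor-like model of toluene, the lower reaction energy belongs to the methylthio member.

How often such an estimate holds was counted on some computed cases of the class; for further cases it may hold less often.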